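`CC(=O)[CH:4]=[N+:7]=[N-:2].c1coc([C:3]#[N:1])n1`

At the reactant end of the path, C4 and C3 are unbonded, and so are N2 and N1. The step as drawn runs `CC(=O)[CH:4]=[N+:7]=[N-:2].c1coc([C:3]#[N:1])n1>>CC(=O)[C@@H:4]1[N:7]=[N:2][N:1]=[C:3]1c1ncco1`. As drawn, from left to right, this step is a 1,3-dipolar cycloaddition of a diazo compound to a nitrile.

One partner, `CC(=O)[CH:4]=[N+:7]=[N-:2]`, carries a carbonyl group on C4, and C4 also bears one hydrogen. C4 is doubly bonded to N7, and N7 is doubly bonded to N2, with a formal positive charge on N7 and a formal negative charge on N2. The other partner, `[N:1]#[C:3]c1ncco1`, contains a five-membered ring of three carbons, one oxygen and one nitrogen. The ring carbon between the oxygen and the nitrogen bears the cyano group, in which C3 is triply bonded to N1. In the product, `CC(=O)[C@@H:4]1[N:7]=[N:2][N:1]=[C:3]1c1ncco1`, a new five-membered ring holds C4, N7, N2, N1 and C3, and the formal charges are gone. Two bonds form: C4-C3 and N2-N1. C4-N7 drops to a single bond, and C3-N1 drops to a double bond. C4 keeps its carbonyl group, and C3 keeps the ring of oxygen and nitrogen as its substituent.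

Throughout, charges are IAO charges and bond orders are Wiberg bond orders in the IAO basis. Energies are given in electronic energy at B3LYP-D3(BJ)/def2-SVP in the gas phase, unless something else is named, and a barrier is counted from the complex of the two partners.

Where does the transition state lie? The transition state lies at 42% of the stretch of the path in which the bonds change. The atoms to watch there are C4 and C3 on one side of the forming ring, N2 and N1 on the other. 42% into the stretch of the path in which the bonds change, the electronic energy at B3LYP-D3(BJ)/def2-SVP in the gas phase stands at 26.5 kcal/mol above the complex of the two partners; C4-C3 is 1.95 Å long (bond order 0.46), N2-N1 is 2.27 Å long (0.30). The climb comes out as a 26.5 kcal/mol barrier in electronic energy above the complex of the two partners at B3LYP-D3(BJ)/def2-SVP in the gas phase. Beside it stands a 27.1 kcal/mol barrier in electronic energy above the complex of the two partners at ωB97M-V/def2-TZVP//B3LYP-D3(BJ)/def2-SVP in the gas phase. The transition state has the reacting atoms in a ring of five atoms and is s-trans: the oxygen of the carbonyl group on C4 stands on the side of its bond to C4 away from the double bond C4-N7.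

Do C4-C3 and N2-N1 change together, or one after the other? Along the path N2-N1 lags behind C4-C3. Along the path the bonds change in one stage. Which of the two new bonds has come further at the transition state? At the transition state, N2-N1 is less advanced than C4-C3. How far have the bond changes come there on average? Judged by how far the bond changes have come at the transition state, 37% on average (under 40% early, over 60% late), the transition state is early; the per cent of the stretch says where it lies on the way, which is another measure.

Next, C4-C3 and N2-N1 are again the bonds to read. 75% into the stretch of the path in which the bonds change, the electronic energy at B3LYP-D3(BJ)/def2-SVP in the gas phase stands at 15.5 kcal/mol above the complex of the two partners; C4-C3 is 1.57 Å long (bond order 0.88), N2-N1 is 1.91 Å long (0.68). The point at 75% of that stretch is not the path's end: its energy stands 15.3 kcal/mol above the minimum at the product end of the path. The calculation gives a reaction energy in electronic energy between the minima at the two ends of the path at B3LYP-D3(BJ)/def2-SVP in the gas phase that comes to 0.2 kcal/mol. With the geometries unchanged, a better level, ωB97M-V/def2-TZVP, gives this step a reaction energy of -5.6 kcal/mol. In electronic energy the step is therefore downhill, not uphill.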